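Start with what you can read off the structures: `C[N:5]([CH2:3][CH:6]=[CH2:2])[C:7](CC#N)=[CH2:9]>>C/[N:5]=[C:7](\CC#N)[CH2:9][CH2:2][CH:6]=[CH2:3]`. N5 carries a methyl group and, through C3, an allyl chain that runs on to C6 and the methylene end C2. C7, bonded to N5, carries a cyanomethyl group and the methylene end C9.

As drawn, from left to right, this step is a Claisen-type [3,3]-sigmatropic rearrangement of an allyl vinyl or allyl aryl ether, sulfide or amine.

What has to change? C9-C2 forms and N5-C3 breaks. C7-N5 rises to a double bond, and so does C3-C6. C9-C7 drops to a single bond, and so does C6-C2. The reacting atoms form a ring of six atoms at the transition state, in a chair.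

What would you expect from the drawing alone? One would expect a clearly downhill step, since a carbon-nitrogen double bond and a carbon-carbon single bond should take the place of a carbon-carbon double bond and a carbon-nitrogen single bond. The forecaster thought that polar conjugation of the cyanomethyl group with the starting enamine would temper this a little, but that premise is mistaken, since a saturated carbon keeps the nitrile out of conjugation with the enamine. The forecaster reasoned that the nitrogen lone pair would ease the breaking of the nitrogen-carbon bond, so the barrier should lie somewhat below the all-carbon case. The cyanomethyl group should add no great help to that.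

So how high is the climb? What follows is electronic energy at ωB97M-V/def2-TZVP on geometries from B3LYP-D3(BJ)/def2-SVP in the gas phase wherever nothing else is named, with each barrier counted from the reactant at its lowest located minimum. For this step you have a barrier of 38.1 kcal/mol in electronic energy above the reactant at its lowest located minimum at ωB97M-V/def2-TZVP//B3LYP-D3(BJ)/def2-SVP in the gas phase. The blind forecast of 26.0 kcal/mol for the barrier in electronic energy above the reactant at its lowest located minimum at ωB97M-V/def2-TZVP//B3LYP-D3(BJ)/def2-SVP in the gas phase lies 12.1 kcal/mol under the calculated value.

Now walk through the kinds of energy. Zero-point energy is the vibrational energy that a molecule keeps even in its lowest state. With it included, you read a barrier of 36.8 kcal/mol in electronic energy with zero-point energy above the reactant at its lowest located minimum at ωB97M-V/def2-TZVP//B3LYP-D3(BJ)/def2-SVP in the gas phase. Going from electronic energy to electronic energy with zero-point energy at B3LYP-D3(BJ)/def2-SVP in the gas phase lowers the barrier, counted from the reactant at its lowest located minimum, by 1.3 kcal/mol.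

And enthalpy? Here the calculation has a barrier of 36.3 kcal/mol in enthalpy above the reactant at its lowest located minimum at ωB97M-V/def2-TZVP//B3LYP-D3(BJ)/def2-SVP in the gas phase. Going from electronic energy to enthalpy at B3LYP-D3(BJ)/def2-SVP in the gas phase lowers the barrier, counted from the reactant at its lowest located minimum, by 1.8 kcal/mol.

Free energy comes next, and the harmonic treatment brings a barrier of 38.0 kcal/mol in free energy (harmonic, 1 atm) above the reactant at its lowest located minimum at ωB97M-V/def2-TZVP//B3LYP-D3(BJ)/def2-SVP in the gas phase. Going from electronic energy to free energy (harmonic, 1 atm) at B3LYP-D3(BJ)/def2-SVP in the gas phase moves the barrier, counted from the reactant at its lowest located minimum, by 0.1 kcal/mol, which counts as about the same.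

What about the low modes? Their own treatment brings a barrier of 37.6 kcal/mol in free energy (low modes after Grimme, 1 atm) above the reactant at its lowest located minimum at ωB97M-V/def2-TZVP//B3LYP-D3(BJ)/def2-SVP in the gas phase. Going from electronic energy to free energy (low modes after Grimme, 1 atm) at B3LYP-D3(BJ)/def2-SVP in the gas phase moves the barrier, counted from the reactant at its lowest located minimum, by 0.5 kcal/mol, which counts as about the same.

Then comes the standard state. Change it and the harmonic route gives a barrier of 38.0 kcal/mol in free energy (harmonic, 1 M) above the reactant at its lowest located minimum at ωB97M-V/def2-TZVP//B3LYP-D3(BJ)/def2-SVP in the gas phase. The low-mode route gives a barrier of 37.6 kcal/mol in free energy (low modes after Grimme, 1 M) above the reactant at its lowest located minimum at ωB97M-V/def2-TZVP//B3LYP-D3(BJ)/def2-SVP in the gas phase.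

From where do you count? Every value so far starts at the reactant's lowest minimum. The second starting point brings a barrier of 36.3 kcal/mol in electronic energy above the minimum at the reactant end of the path at ωB97M-V/def2-TZVP//B3LYP-D3(BJ)/def2-SVP in the gas phase.

Where does the step lead? You get a reaction energy in electronic energy between the minima at the two ends of the path at ωB97M-V/def2-TZVP//B3LYP-D3(BJ)/def2-SVP in the gas phase that comes to -9.0 kcal/mol. You also have a reaction energy in electronic energy between the minima at the two ends of the path at B3LYP-D3(BJ)/def2-SVP in the gas phase that comes to -7.9 kcal/mol. The calculation adds a reaction energy in electronic energy between the separate, relaxed molecules of the two sides at ωB97M-V/def2-TZVP//B3LYP-D3(BJ)/def2-SVP in the gas phase that comes to -7.2 kcal/mol. The blind forecast of -12.0 kcal/mol for the reaction energy in electronic energy between the separate, relaxed molecules of the two sides at ωB97M-V/def2-TZVP//B3LYP-D3(BJ)/def2-SVP in the gas phase lies 4.8 kcal/mol under the calculated value.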